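`O=C1C[C@H]2[O:5][C@@H:7]12`

A: Three atoms carry the whole change in connectivity: H7, O5 and C7, which form a ring of three atoms at the saddle point. The reactant is `O=C1C[C@H]2[O:5][C@@H:7]12`, an epoxide fused to a cyclobutanone.
B: Read the bonds for me.
A: O5 bridges C7 and the neighbouring ring carbon, and C7 also bears H7 and sits beside the carbonyl carbon. O5-C7 breaks, so the epoxide opens. C7-H7 breaks as well. O5-H7 forms, which turns the ether oxygen into a hydroxyl group.
B: And the product?
A: `[O-]C1=[C+:7][C@H]([OH:5])C1`. The four-membered carbon ring is kept. As drawn, C7 has a formal positive charge and a double bond to the former carbonyl carbon, whose oxygen is drawn with a negative charge.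
B: Where were the saddle point and the minima on both sides located?
A: They were optimised at B3LYP-D3(BJ)/def2-SVP in the gas phase. The other levels are single points on those structures.
B: Then the questions. How high is the barrier at the geometry's own level? What do the two other levels give for it? What does the dispersion term contribute?
A: The convention comes before any value: energies are given in electronic energy at B3LYP-D3(BJ)/def2-SVP in the gas phase, unless something else is named, and a barrier is counted from the minimum at the reactant end of the path.
B: Go on, barriers before shifts.
A: For this hydrogen shift with ring opening, the barrier in electronic energy above the minimum at the reactant end of the path in the gas phase, always with the saddle point and the minima on both sides as optimised at B3LYP-D3(BJ)/def2-SVP, comes to 70.2 kcal/mol at B3LYP-D3(BJ)/def2-SVP, 70.6 kcal/mol at B3LYP/def2-SVP and 69.7 kcal/mol at ωB97M-V/def2-TZVP.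
B: And the reaction energy, in the same order of levels?
A: At the geometry's own level the calculation finds a reaction energy of 65.6 kcal/mol in electronic energy between the minima at the two ends of the path at B3LYP-D3(BJ)/def2-SVP in the gas phase. With the dispersion term left out there is a reaction energy of 66.0 kcal/mol in electronic energy between the minima at the two ends of the path at B3LYP/def2-SVP//B3LYP-D3(BJ)/def2-SVP in the gas phase. The third level yields a reaction energy of 63.8 kcal/mol in electronic energy between the minima at the two ends of the path at ωB97M-V/def2-TZVP//B3LYP-D3(BJ)/def2-SVP in the gas phase.
B: Now the shifts in the barrier. What is the share of the dispersion term?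
A: For this saddle point, at B3LYP-D3(BJ)/def2-SVP, in electronic energy, the D3(BJ) dispersion term moves the barrier, counted from the minimum at the reactant end of the path, by 0.3 kcal/mol, which counts as about the same.
B: And the remaining level against the geometry's own?
A: Set against B3LYP-D3(BJ)/def2-SVP, ωB97M-V/def2-TZVP//B3LYP-D3(BJ)/def2-SVP moves the barrier, counted from the minimum at the reactant end of the path, by 0.6 kcal/mol, which counts as about the same, both in electronic energy in the gas phase.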